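How high is the barrier of this step, and what does its transition state look like?

Begin with what the forecaster could see: the drawn structures and the bonds that change, and no number from the calculation. Take the step slowly. As drawn, with labels on the reacting atoms, it is `N[C:5](=O)[C:9](=[O:8])/[C:1](O)=[CH:7]/N>>N[C:5](=O)[C@@H:7](N)[C:1](O)=[C:9]=[O:8]`.

On the left, C5 is the carbon of a carbamoyl group, bonded to the ketone carbon C9. C9 is bonded to C1, which bears a hydroxyl group and is double-bonded to C7, and C7 bears an amino group. On the right, C5 is bonded to C7, and C9 is the central carbon of a ketene that ends in O8. So C5-C7 forms and C9-C5 breaks, C9-C1 rises to a double bond and C1-C7 drops to a single bond.

From these structures the forecaster reasoned that C5 had to bridge from C9 to C7 across C1. It pictured a four-membered ring of C5, C9, C1 and C7 at the transition state. The forecaster judged such a cyclic shift poorly aligned, and it thought the orbital match unfavourable. The amino nitrogen on C7 should push electron density toward the migrating carbon, and the carbamoyl carbonyl should take some of it up. The forecaster expected that help to lower the cost only in part. The forecaster thought the ketene product less stable than the conjugated reactant, and it inferred an uphill step. The transition state should therefore look like the product. The new C5-C7 bond should already be short at that point, and the old C9-C5 bond should be well extended. The forecaster concluded with a figure for the barrier, a length for each of those two bonds and a late transition state.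

Now the calculation. Unless something else is named, an energy here is an electronic energy at ωB97M-V/def2-TZVP on geometries from B3LYP-D3(BJ)/def2-SVP in the gas phase, and a barrier is counted from the minimum at the reactant end of the path. The path has a single stage, and the saddle point carries a single imaginary frequency of 585i cm-1.

For the height of that climb, the calculation gives a 79.8 kcal/mol barrier in electronic energy above the minimum at the reactant end of the path at ωB97M-V/def2-TZVP//B3LYP-D3(BJ)/def2-SVP in the gas phase. The blind forecast of 45.0 kcal/mol for the barrier in electronic energy above the minimum at the reactant end of the path at ωB97M-V/def2-TZVP//B3LYP-D3(BJ)/def2-SVP in the gas phase was 34.8 kcal/mol too low. The step also carries a 28.0 kcal/mol reaction energy in electronic energy between the minima at the two ends of the path at ωB97M-V/def2-TZVP//B3LYP-D3(BJ)/def2-SVP in the gas phase.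

For the forming bond, the optimised structures have C5-C7 at 1.54 Å at the product end of the path and C5-C7 at 2.12 Å at the transition state. The forecast of 1.95 Å for C5-C7 was 0.17 Å too short. For the breaking bond, they have C9-C5 at 1.54 Å at the reactant end of the path and C9-C5 at 2.03 Å at the transition state. The forecast of 2.05 Å for C9-C5 was 0.02 Å too long, which counts as a hit.

Bond orders come next, and the charges are IAO charges and the bond orders are of Wiberg's kind, in the IAO basis, at B3LYP-D3(BJ)/def2-SVP. The two bonds in play show a bond order of 0.33 for C5-C7 at the transition state and a bond order of 0.36 for C9-C5. Three other bonds carry a bond order of 1.47 for C9-C1, a bond order of 1.08 for C1-C7 and a bond order of 1.81 for C9-O8. Next comes the motion over the top of the barrier: C5-C7 makes up 32% of the stretching of the two forming and breaking bonds in the imaginary mode, and C9-C5 makes up 68% of the stretching of the two forming and breaking bonds in the imaginary mode. Progress is the following question: C5-C7 has covered 35% of the way to its product bond order at the transition state, and C9-C5 has covered 61% of the way to its product bond order. The two forming and breaking bonds have made 48% of their change in bond order on average. Concerning the look of the transition state, the blind forecast that the transition state would be late does not hold: the transition state is central.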